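`CO[C:4](C)=[C:5]=O.FC(F)(F)c1ccc([CH:3]=[O:2])cc1>>CO[C@:4]1(C)[C:5](=O)[O:2][C@H:3]1c1ccc(C(F)(F)F)cc1`

`CO[C:4](C)=[C:5]=O.c1csc([CH:3]=[O:2])c1>>CO[C@@:4]1(C)[C:5](=O)[O:2][C@@H:3]1c1cccs1`

Read from left to right, both reactions drawn here are of one class: each is a [2+2] cycloaddition of a ketene with a carbonyl compound to a beta-lactone.

Same in both members: the ketene partner `CO[C:4](C)=[C:5]=O`. C4 carries a methyl group and a methoxy group and is double-bonded to C5, and C5 is double-bonded to its own oxygen. The other partner is an aldehyde in both, with C3 as the carbonyl carbon, one hydrogen on it, and O2 as the carbonyl oxygen. The bond changes are the same too. C4-C3 forms, joining the ketene carbon that bears the methyl and methoxy groups to the aldehyde carbon. C5-O2 forms, joining the central ketene carbon to the aldehyde oxygen. As drawn, no bond breaks outright: C4-C5 drops to a single bond, and C3-O2 drops to a single bond.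

The one thing changed is the ring group on C3, so it sits directly on an atom that gains a bond. The 4-(trifluoromethyl)phenyl member has a benzene ring there, with the trifluoromethyl group para to the ring carbon attached to C3, further off from the reacting atoms. The 2-thienyl member has a thiophene ring there, attached through the ring carbon next to sulfur.

Each product contains a four-membered ring. Going round it: C4, C5, O2, C3. C5 is now a lactone carbonyl carbon, C4 still holds its methyl and methoxy groups, and C3 holds its hydrogen and the ring group.

At 1.0 kcal/mol or less a gap counts as too close to call; all barriers here are electronic energies in the gas phase; the two barriers have one kind of zero: the separated molecules; each structure is the one optimised at B3LYP-D3(BJ)/def2-SVP, whatever the level of its energy.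

At B3LYP/def2-SVP the calculation gives 15.6 kcal/mol for the 4-(trifluoromethyl)phenyl member and 14.5 kcal/mol for the 2-thienyl member: the two lie 1.1 kcal/mol apart, and the 2-thienyl member has the lower barrier.

At B3LYP-D3(BJ)/def2-SVP, the 4-(trifluoromethyl)phenyl member has a barrier of 8.5 kcal/mol and the 2-thienyl member one of 8.3 kcal/mol; with 0.2 kcal/mol between the two, the barriers are too close to call.

Set against B3LYP/def2-SVP, B3LYP-D3(BJ)/def2-SVP moves the 4-(trifluoromethyl)phenyl member's barrier by -7.1 kcal/mol and the 2-thienyl member's by -6.2 kcal/mol; the gap between the two, counted as the 2-thienyl member's barrier less the 4-(trifluoromethyl)phenyl member's, changes from -1.1 kcal/mol to -0.2 kcal/mol, by 0.9 kcal/mol.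

Over 461 counted pairs, made of 357 reactions of this class, barriers move by 5.6 kcal/mol in the median, gaps by 0.7 kcal/mol, each taken without its sign; in eight of ten pairs the gap moves by 1.4 kcal/mol at most; where the gap is called at B3LYP/def2-SVP, in 356 pairs, the order holds at B3LYP-D3(BJ)/def2-SVP in 318, turns in 1 and is too close to call in 37; the count holds this pair too.

Where a further pair of the class comes in, the gap at B3LYP-D3(BJ)/def2-SVP is estimated as the gap at B3LYP/def2-SVP, plus or minus 1.4 kcal/mol in eight cases of ten; the barriers themselves move at least twice as far: 5.6 kcal/mol in the median against 0.7 kcal/mol; the 1.4 kcal/mol comes from the spread of the gaps' moves and holds nothing of the error of either level.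

This pair's gap moves by 0.9 kcal/mol, within the 1.4 kcal/mol that eight of ten keep; the 2-thienyl member has the lower barrier at B3LYP/def2-SVP; at B3LYP-D3(BJ)/def2-SVP the two are too close to call.

How often such an estimate holds was counted on some computed cases of the class; for further cases it may hold less often.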